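`Cl[C:8]([CH:2]=[CH2:4])=[CH2:9].O=C(C(F)(F)F)[CH:3]=[CH2:5]`

Two new bonds have to be made here, C4-C5 and C9-C3, and no bond is cut outright. The diene `[CH2:4]=[CH:2][C:8](=[CH2:9])Cl` carries its chlorine on C8, an inner carbon, with the methylene ends C4 and C9 outside. Its partner `[CH2:5]=[CH:3]C(=O)C(F)(F)F` is a vinyl ketone with a trifluoromethyl group on the carbonyl carbon; C3 is the carbon next to the carbonyl and C5 is the free methylene end. When the ends join, C4-C2, C8-C9 and C5-C3 each drop to a single bond, and C2-C8 rises to a double bond. The product `O=C([C@@H:3]1[CH2:5][CH2:4][CH:2]=[C:8](Cl)[CH2:9]1)C(F)(F)F` is a cyclohexene with the chlorine still on C8 and the ketone on C3.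

At the saddle point the reacting atoms form a ring of six, the diene is s-cis and the approach is endo. This structure, like the minima on both sides of it, was optimised at B3LYP-D3(BJ)/def2-SVP in the gas phase, and every other level is a single energy evaluation on those same structures.

What does a chemist want from this? How high is the barrier, what does ring formation give back, and what number comes out when another level is asked? One convention comes before any number: unless something else is named, an energy here is an electronic energy at B3LYP-D3(BJ)/def2-SVP in the gas phase, and a barrier is counted from the separated molecules. For the step as optimised, the calculation finds a barrier in electronic energy above the separated molecules at B3LYP-D3(BJ)/def2-SVP in the gas phase that comes to 6.3 kcal/mol. Beside it stands a -47.0 kcal/mol reaction energy in electronic energy between the separate, relaxed molecules of the two sides at B3LYP-D3(BJ)/def2-SVP in the gas phase.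

Now the basis set is changed and the rest of the name is kept. The computed result is a barrier in electronic energy above the separated molecules at B3LYP-D3(BJ)/def2-TZVP//B3LYP-D3(BJ)/def2-SVP in the gas phase that comes to 10.5 kcal/mol. Put as a shift, in electronic energy in the gas phase, the change from B3LYP-D3(BJ)/def2-SVP to B3LYP-D3(BJ)/def2-TZVP//B3LYP-D3(BJ)/def2-SVP raises the barrier, counted from the separated molecules, by 4.2 kcal/mol. The product side comes with a -38.5 kcal/mol reaction energy in electronic energy between the separate, relaxed molecules of the two sides at B3LYP-D3(BJ)/def2-TZVP//B3LYP-D3(BJ)/def2-SVP in the gas phase.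

Next in the list of names is the level that yields a barrier in electronic energy above the separated molecules at M06-2X/def2-TZVP//B3LYP-D3(BJ)/def2-SVP in the gas phase that comes to 12.6 kcal/mol. Against the starting value, in electronic energy in the gas phase, the change from B3LYP-D3(BJ)/def2-SVP to M06-2X/def2-TZVP//B3LYP-D3(BJ)/def2-SVP raises the barrier, counted from the separated molecules, by 6.3 kcal/mol. Its energy balance is a -45.6 kcal/mol reaction energy in electronic energy between the separate, relaxed molecules of the two sides at M06-2X/def2-TZVP//B3LYP-D3(BJ)/def2-SVP in the gas phase.

The remaining level returns a barrier in electronic energy above the separated molecules at ωB97X-D/6-311+G(d,p)//B3LYP-D3(BJ)/def2-SVP in the gas phase that comes to 12.9 kcal/mol, along with a -48.8 kcal/mol reaction energy in electronic energy between the separate, relaxed molecules of the two sides at ωB97X-D/6-311+G(d,p)//B3LYP-D3(BJ)/def2-SVP in the gas phase. For the shift, in electronic energy in the gas phase, the change from B3LYP-D3(BJ)/def2-SVP to ωB97X-D/6-311+G(d,p)//B3LYP-D3(BJ)/def2-SVP raises the barrier, counted from the separated molecules, by 6.6 kcal/mol.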